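`C[S:5]Cc1cccc(C(F)(F)F)c1.C[CH2:9][Br:8]`

S5-C9 forms and C9-Br8 breaks in the step as drawn, `C[S:5]Cc1cccc(C(F)(F)F)c1.C[CH2:9][Br:8]>>C[S@+:5](Cc1cccc(C(F)(F)F)c1)[CH2:9]C.[Br-:8]`.

The step drawn here, read from left to right, is a bimolecular alkylation of a sulfide by an alkyl halide to a sulfonium salt.

On the left, S5 carries two carbon groups: a methyl group and a methylene that leads to a benzene ring bearing a trifluoromethyl group. C9 is the methylene carbon of the ethyl group, bonded to Br8. On the right, S5 carries three carbon groups and a formal positive charge, and Br8 stands alone as bromide with a formal negative charge.

Anyone planning this step wants to know what it costs, and one saddle point can be quoted in several ways. How high is the climb from the two partners, sitting side by side, to the saddle point? What happens to that figure when it stops being a bare electronic energy? How far does it move with the method, on the same structures?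

One convention covers what comes next: energies are given in electronic energy at ωB97M-V/def2-TZVP//B3LYP-D3(BJ)/ma-def2-SVP (with p functions on hydrogen) in a conductor-like polarizable continuum model of acetonitrile, unless something else is named, and a barrier is counted from the complex of the two partners; the geometries were optimised in that medium too.

For the step as drawn, the calculation gives a barrier of 23.4 kcal/mol in electronic energy above the complex of the two partners at ωB97M-V/def2-TZVP//B3LYP-D3(BJ)/ma-def2-SVP (with p functions on hydrogen) in a conductor-like polarizable continuum model of acetonitrile. That is the plain figure, with no vibrations in it.

Put the zero-point energy in and the calculation has a barrier of 22.9 kcal/mol in electronic energy with zero-point energy above the complex of the two partners at ωB97M-V/def2-TZVP//B3LYP-D3(BJ)/ma-def2-SVP (with p functions on hydrogen) in a conductor-like polarizable continuum model of acetonitrile. Enthalpy comes next, with a barrier of 22.5 kcal/mol in enthalpy above the complex of the two partners at ωB97M-V/def2-TZVP//B3LYP-D3(BJ)/ma-def2-SVP (with p functions on hydrogen) in a conductor-like polarizable continuum model of acetonitrile.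

The figure that goes into a rate constant is the difference between the saddle point and the starting minimum, and it comes next.

Taken harmonically, the free energy comes to a barrier of 23.7 kcal/mol in free energy (harmonic, 1 atm) above the complex of the two partners at ωB97M-V/def2-TZVP//B3LYP-D3(BJ)/ma-def2-SVP (with p functions on hydrogen) in a conductor-like polarizable continuum model of acetonitrile. Changing the standard state brings a barrier of 23.7 kcal/mol in free energy (harmonic, 1 M) above the complex of the two partners at ωB97M-V/def2-TZVP//B3LYP-D3(BJ)/ma-def2-SVP (with p functions on hydrogen) in a conductor-like polarizable continuum model of acetonitrile. The low modes get their own treatment in the next figure, a barrier of 23.2 kcal/mol in free energy (low modes after Grimme, 1 atm) above the complex of the two partners at ωB97M-V/def2-TZVP//B3LYP-D3(BJ)/ma-def2-SVP (with p functions on hydrogen) in a conductor-like polarizable continuum model of acetonitrile. With that treatment and the other standard state, the figure is a barrier of 23.2 kcal/mol in free energy (low modes after Grimme, 1 M) above the complex of the two partners at ωB97M-V/def2-TZVP//B3LYP-D3(BJ)/ma-def2-SVP (with p functions on hydrogen) in a conductor-like polarizable continuum model of acetonitrile.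

Now leave the structures alone and change only the method that prices them. Keeping the structures of the saddle point and of the minima on both sides as B3LYP-D3(BJ)/ma-def2-SVP (with p functions on hydrogen) gave them, the barrier in electronic energy above the complex of the two partners in a conductor-like polarizable continuum model of acetonitrile is 17.3 kcal/mol at B3LYP-D3(BJ)/ma-def2-SVP (with p functions on hydrogen), 23.2 kcal/mol at M06-2X/def2-TZVP, 20.2 kcal/mol at PBE0-D3(BJ)/def2-TZVP and 23.4 kcal/mol at ωB97M-V/def2-TZVP.

The last question is where the step lands, with the sulfonium salt and the bromide on the other side of the saddle point.

The step shows a -7.1 kcal/mol reaction energy in electronic energy between the minima at the two ends of the path at B3LYP-D3(BJ)/ma-def2-SVP (with p functions on hydrogen) in a conductor-like polarizable continuum model of acetonitrile. It has a -7.3 kcal/mol reaction energy in electronic energy between the minima at the two ends of the path at ωB97M-V/def2-TZVP//B3LYP-D3(BJ)/ma-def2-SVP (with p functions on hydrogen) in a conductor-like polarizable continuum model of acetonitrile.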